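What does this step do to its atoms, and how high is its barrier?

The step as drawn is `[H]/N=[C:5](/C)[NH:7][C:9](C)(N(C)C)[CH3:6]>>C[C:5](=N)[CH3:6].[H]/[N:7]=[C:9](/C)N(C)C`. A carbon-carbon bond forms, a carbon-carbon bond breaks, a carbon-nitrogen bond breaks and a carbon-nitrogen single bond becomes a double bond: this step and the other members of its class, steps that start from one molecule, taken from two public data sets and computed anew, share this pattern of bonds. The class takes in which changing bonds share an atom and leaves out all else in a structure; in size the members go up to 10 non-hydrogen atoms.

Start with what sits on the reacting atoms in the one starting molecule, which is neutral and open-chain, with no ring as drawn. C9 carries four groups and no hydrogen: the methyl carbon C6, a second methyl group, a dimethylamino group and N7. N7 bears one hydrogen and links C9 to C5. C5 carries a methyl group of its own and a double bond to an unlabelled imine nitrogen, which bears a hydrogen. C6 is a plain methyl group on C9, and the path from it to C5 runs through N7.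

Now the changes. The methyl group C6 passes from one carbon to the other: C9-C6 breaks and C6-C5 forms. In the same step N7-C5 breaks, which parts the molecule into two pieces, and C9-N7 rises to a double bond. At the saddle point C5, N7, C9 and C6 form a ring of four atoms.

Two neutral molecules come out. One is the imine of acetone, `C[C:5]([CH3:6])=N`, in which C5 now bears two methyl groups, C6 among them. The other is `[H]/[N:7]=[C:9](/C)N(C)C`, in which C9 bears its methyl group, the dimethylamino group and a new double bond to N7.

The geometries come from B3LYP-D3(BJ)/def2-SVP; the barriers, electronic energies in the gas phase, count from the minimum at the reactant end of the path. -0.8 kcal/mol: by so much this step's barrier moves from B3LYP/def2-SVP, 84.4 kcal/mol, to B3LYP-D3(BJ)/def2-SVP, 83.6 kcal/mol. Its class, 162 steps computed alike, has a median of -0.6 kcal/mol for that change, with eight of ten from -1.7 kcal/mol to +0.2 kcal/mol: this step lies inside that span. A median move of -0.6 kcal/mol is less than the scatter around it: the allowance counts for more than the median; for a next step computed alike expect the barrier at B3LYP-D3(BJ)/def2-SVP within 1.1 kcal/mol of its barrier at B3LYP/def2-SVP plus the class's median: it held in eight of ten or more of these steps. If nothing is added, this step's barrier at B3LYP/def2-SVP is 0.8 kcal/mol off the one at B3LYP-D3(BJ)/def2-SVP; once the median is added the distance is 0.2 kcal/mol (the sum: 83.8 kcal/mol): within the allowance. This step is itself among the 162 steps counted.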